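In `O=[N+]([O-])c1ccc(-c2ccc[c:1](-[c:4]3[n:6][o:2][c:5](=O)[o:3]3)c2)cc1>>O=[C:5]=[O:2].O=[N+]([O-])c1ccc(-c2ccc[c:1]([N:6]=[C:4]=[O:3])c2)cc1`, the bond C1-N6 has to form, while C1-C4, N6-O2 and C5-O3 have to break. As drawn, from left to right, this step is a loss of carbon dioxide from a dioxazolone to an isocyanate (the Lossen type). The reactant holds a five-membered ring. Going round it one meets C4, N6, O2, C5 and O3, with a carbonyl oxygen outside the ring on C5 and the aryl carbon C1 on C4. That aryl carbon belongs to a benzene ring, and a para-nitrophenyl group stands meta to it on the same ring; no bond of that part has to change. Of the bonds to break, N6-O2 and C5-O3 lie in the ring, so the ring opens and C5 leaves with O2 and the carbonyl oxygen as carbon dioxide. O2-C5 rises to a double bond there. C1 exchanges partners: C1-C4 breaks and C1-N6 forms, which places the aryl carbon on N6. The remaining chain runs from C1 through N6 and C4 to O3, and C4-O3 rises to a double bond in the isocyanate.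

For what comes next, energies are given in electronic energy at B3LYP-D3(BJ)/def2-SVP in the gas phase, unless something else is named, and a barrier is counted from the minimum at the reactant end of the path. Likewise, the charges are IAO charges and the bond orders are of Wiberg's kind, in the IAO basis. The atoms to watch along the path are C5 and O3, N6 and O2, and C1 with N6. At 25% of the stretch of the path in which the bonds change the electronic energy at B3LYP-D3(BJ)/def2-SVP in the gas phase is 38.0 kcal/mol above the minimum at the reactant end of the path, with C1-N6 at 2.27 Å (bond order 0.06), C1-C4 at 1.51 Å (0.92), N6-O2 at 1.74 Å (0.61), C5-O3 at 1.97 Å (0.36).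

Do the bonds change together or one after the other? Along the path N6-O2 changes before C1-N6, and along the path C5-O3 changes before C1-C4. Along the path N6-O2 changes before C1-C4, and along the path C1-N6 lags behind C5-O3. The path has a single stage.

Where does the transition state lie? The transition state comes at 37% of the stretch of the path in which the bonds change, and judged by how far the bond changes have come, the transition state is central. Which bonds have come further at the transition state? At the transition state, C1-N6 is less advanced than N6-O2, and C5-O3 is further along than C1-C4 at the transition state. How high does it stand? The climb comes out as a barrier of 42.3 kcal/mol in electronic energy above the minimum at the reactant end of the path at B3LYP-D3(BJ)/def2-SVP in the gas phase. Beside it stands a barrier of 44.9 kcal/mol in electronic energy above the minimum at the reactant end of the path at ωB97M-V/def2-TZVP//B3LYP-D3(BJ)/def2-SVP in the gas phase.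

The attention now goes to C1, to C1-N6 and C1-C4. At 99% of the stretch of the path in which the bonds change the electronic energy at B3LYP-D3(BJ)/def2-SVP in the gas phase is 15.7 kcal/mol below the minimum at the reactant end of the path, with C1-N6 at 1.45 Å (bond order 0.93), C1-C4 at 2.03 Å (0.08), N6-O2 at 2.72 Å (0.00), C5-O3 at 2.58 Å (0.01). At 99% of that stretch the path is not yet at its end: the energy there lies 30.7 kcal/mol above the minimum at the product end of the path. The step has a reaction energy of -46.4 kcal/mol in electronic energy between the minima at the two ends of the path at B3LYP-D3(BJ)/def2-SVP in the gas phase.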